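Begin with me at the reactant end of the path, before any bond has started to change. The reaction as drawn runs `CC[C:9]1=[CH:1][CH2:8][O:7][S@:6](=O)[CH2:3]1>>CC[C:9]([CH:1]=[CH2:8])=[CH2:3].O=[S:6]=[O:7]`.

As drawn, from left to right, this step is a retro-hetero-Diels-Alder loss of sulfur dioxide from a sultine to a diene.

What do you have on the left? The sultine `CC[C:9]1=[CH:1][CH2:8][O:7][S@:6](=O)[CH2:3]1`, and you can read its ring atom by atom. Start at C9, which carries the ethyl group and a double bond to C1. C1 bears one hydrogen and is joined to C8, a methylene carbon. C8 is joined to O7, O7 to the sulfur S6, S6 to C3, a second methylene carbon, and C3 closes the ring back to C9. Count them and you have a ring of six atoms, with one carbon-carbon double bond in it and the sulfur and its ring oxygen side by side. S6 also holds a second oxygen by a double bond, outside the ring.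

What do you have on the right? Two molecules: the diene `C=CC(=C)CC` and sulfur dioxide `O=S=O`.

Which bonds break? Two of them. C3-S6 breaks, and C8-O7 breaks. These are the two ring bonds that tie the sulfur-oxygen unit to the carbon chain.

Which bonds form between atoms that were not joined? None, as drawn. The chain C3, C9, C1, C8 stays linked, and S6 stays on O7. What changes is the kind of bond along those links. C9-C1 drops to a single bond. C3-C9 rises to a double bond, and C1-C8 rises to a double bond. O7-S6 rises to a double bond, which gives you a sulfur with two doubly bonded oxygens.

And what sits on the reacting atoms? On carbon there is one substituent, the ethyl group on C9, and it stays on C9 in the diene, where C9 is an inner carbon beside C1. C3 and C8 are methylene groups with two hydrogens each, and they become the two ends of the diene. Note that the ring is drawn unsymmetrically: C3, which holds the sulfur, stands right next to the ethyl-bearing carbon, while C8, which holds the oxygen, stands with C1 between itself and that carbon.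

At B3LYP-D3(BJ)/def2-SVP in the gas phase: electronic energies, counted from the minimum at the reactant end of the path; a bond's progress is the share made of its change in Wiberg bond order between the path's two ends.

19.9 kcal/mol is the barrier, +7.8 kcal/mol the reaction energy.

The saddle point in numbers: C3-S6 2.21 Å (bond order 0.45) and C8-O7 2.00 Å (bond order 0.38).

There the two breaking bonds have come 56% of their way on the mean; in its class, 276 steps computed alike, the median is 55% and eight of ten lie between 53% and 57%: this step lies at the upper edge of that span, within a point of its end.

Of these steps the half with a reaction energy of +7.3 kcal/mol or under has its saddle points at a median of 54%, the other half at 56%: in this class the bonds have come less far at the saddle points of the less uphill steps; this step is of the more uphill half.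

Over 167 classes computed alike the classes' saddle points lie at a median of 26% in the most downhill third of the classes, by their median reaction energies (-107.9 kcal/mol to -35.0 kcal/mol), of 39% in the middle third and of 51% in the third at the uphill end (-7.8 kcal/mol to +38.4 kcal/mol); this step's class, at +7.3 kcal/mol, stands in the last third; for related steps textbooks know this direction, the more downhill the earlier the saddle point, as the Hammond postulate.

Within 2 points of the median of this step's class: there lie eight of ten or more of its steps, and so much a next step of the class has to allow for; less far the less uphill that next step is.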